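How far along its path does the saddle point lie when this acyl azide loses dinitrogen, and how does that compare with other steps of its kind?

Three bonds are made or broken in `CC[C@@H:7](C(C)C)[C:1](=O)[N:4]=[N+:2]=[N-:6]>>CC[C@@H:7](C(C)C)[N:4]=[C:1]=O.[N:2]#[N:6]`: C7-N4 forms, C7-C1 breaks and N4-N2 breaks.

As drawn, from left to right, this step is a Curtius rearrangement.

Let us go through the structures slowly, one side at a time. The reactant, `CC[C@H:7]([C:1](=O)[N:4]=[N+:2]=[N-:6])C(C)C`, is an open chain, and its reacting atoms run in the order C7, C1, N4, N2, N6. C1 is a carbonyl carbon: it holds a double bond to oxygen, a single bond to C7 and a single bond to N4. N4 is the azide nitrogen attached to C1, and it is joined to N2 by a drawn double bond. N2 carries the formal positive charge. N6, at the end of the chain, carries the formal negative charge and is joined to N2 by a drawn double bond.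

Now look at what sits on C7. Besides its bond to C1, this carbon holds one hydrogen, an ethyl group and an isopropyl group. It is a stereocentre in the reactant and in the isocyanate, and it is the one carbon in this step that changes its partner.

On the other side of the arrow stand two molecules, the isocyanate `CC[C@H:7]([N:4]=[C:1]=O)C(C)C` and dinitrogen `[N:2]#[N:6]`. Where the reactant has C7 joined to C1, the isocyanate has C7 joined to N4, and the hydrogen, the ethyl group and the isopropyl group all stay on C7. C1 now holds just two neighbours, N4 and the oxygen. C1-N4 rises to a double bond, and the carbonyl oxygen stays on C1 through its double bond. N2 and N6 leave as a separate molecule, in which N2-N6 is a triple bond. Neither product carries a formal charge.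

The path of this step joins these two ends: the acyl azide at one end, the isocyanate and dinitrogen at the other.

At B3LYP-D3(BJ)/def2-SVP in the gas phase: electronic energies, counted from the minimum at the reactant end of the path; a bond's progress is the share made of its change in Wiberg bond order between the path's two ends. 33.3 kcal/mol up to the saddle point, -47.4 kcal/mol from end to end of the path. The saddle point in numbers: C7-N4 2.20 Å (bond order 0.15), C7-C1 1.60 Å (bond order 0.77) and N4-N2 1.79 Å (bond order 0.49). The 165 steps of its class, computed alike, have a median of 35% for how far the three forming and breaking bonds have come at the saddle point, and eight of ten lie between 33% and 36%; here it is 34% on the mean: this step lies at the lower edge of that span. Cut in two at their median reaction energy, -47.7 kcal/mol, these steps part so: the more downhill half has its saddle points at a median of 35%, the other half at 35%: in this class the two halves do not part clearly; this step is of the less downhill half. Three classes, computed alike and ordered by their median reaction energies, each with that median and, behind it, the median of how far the bonds have come at its saddle points: this step's class, 165 steps: -47.7 kcal/mol, 35%; a [3,3]-sigmatropic rearrangement of an allylic cyanate or thiocyanate to an isocyanate or isothiocyanate, 162 steps: -29.8 kcal/mol, 38%; a loss of carbon monoxide from a pyrrole-2,3-dione to an imidoylketene, 49 steps: +39.7 kcal/mol, 75%. With the geometries unchanged, a better level, ωB97M-V/def2-TZVP, gives this step a barrier of 25.5 kcal/mol and a reaction energy of -54.9 kcal/mol. At ωB97M-V/def2-TZVP the median reaction energy for this step's class would be about -56 kcal/mol in place of -47.7 kcal/mol. At ωB97M-V/def2-TZVP the median reaction energy for the loss of carbon monoxide from a pyrrole-2,3-dione to an imidoylketene would be about +31 kcal/mol in place of +39.7 kcal/mol.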